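Notes for later: one saddle point, several barriers. Bonds to settle in `C[C:1](F)=[CH2:9].O=[N+]([O-])c1cccc([C:10](=[O:7])[O:3][OH:2])c1>>C[C@:1]1(F)[CH2:9][O:2]1.O=[N+]([O-])c1cccc([C:10]([OH:7])=[O:3])c1`: C9-O2, C1-O2 and H2-O7 form, O2-H2 and O2-O3 break. So O2 ends up bonded to C9 and C1, and H2 goes from O2 over to O7. On the carbon side, C9-C1 drops to a single bond; C1 keeps its fluorine and its methyl group. On the acid side, C10-O7 drops to a single bond and O3-C10 rises to a double bond.

As drawn, from left to right, this step is an epoxidation of an alkene by a peracid (the Prilezhaev reaction).

How high is the barrier of this step? Which number does anyone mean by the barrier? How far does it move from one kind of energy to the next, and from which zero is it counted?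

The level here is ωB97M-V/def2-TZVP//B3LYP-D3(BJ)/def2-SVP in the gas phase and the kind of energy electronic energy, save where another is named; a barrier is measured from the separated molecules. Start with the bare electronic energy, where the calculation finds a barrier of 21.7 kcal/mol at ωB97M-V/def2-TZVP//B3LYP-D3(BJ)/def2-SVP in the gas phase, in electronic energy, above the separated molecules. Zero-point energy is the vibrational energy that a molecule keeps even in its lowest state. Next comes a barrier of 21.4 kcal/mol at ωB97M-V/def2-TZVP//B3LYP-D3(BJ)/def2-SVP in the gas phase, in electronic energy with zero-point energy, above the separated molecules. Enthalpy brings a barrier of 21.5 kcal/mol at ωB97M-V/def2-TZVP//B3LYP-D3(BJ)/def2-SVP in the gas phase, in enthalpy, above the separated molecules. The move to free energy gives a barrier of 32.4 kcal/mol at ωB97M-V/def2-TZVP//B3LYP-D3(BJ)/def2-SVP in the gas phase, in free energy (harmonic, 1 atm), above the separated molecules. The treatment of low modes is the next switch, and it brings a barrier of 34.0 kcal/mol at ωB97M-V/def2-TZVP//B3LYP-D3(BJ)/def2-SVP in the gas phase, in free energy (low modes after Grimme, 1 atm), above the separated molecules. The standard state is the last switch on this ladder: the harmonic line has a barrier of 30.5 kcal/mol at ωB97M-V/def2-TZVP//B3LYP-D3(BJ)/def2-SVP in the gas phase, in free energy (harmonic, 1 M), above the separated molecules. The low-mode line has a barrier of 32.1 kcal/mol at ωB97M-V/def2-TZVP//B3LYP-D3(BJ)/def2-SVP in the gas phase, in free energy (low modes after Grimme, 1 M), above the separated molecules.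

All of these count from the separated molecules. The two partners also have a complex at the start of the path, and that minimum is a zero of its own. How high does the same saddle point stand from there? Counted that way, the calculation has a barrier of 26.7 kcal/mol at ωB97M-V/def2-TZVP//B3LYP-D3(BJ)/def2-SVP in the gas phase, in electronic energy, above the complex of the two partners. The zero-point line stands at a barrier of 25.9 kcal/mol at ωB97M-V/def2-TZVP//B3LYP-D3(BJ)/def2-SVP in the gas phase, in electronic energy with zero-point energy, above the complex of the two partners. For enthalpy the count is a barrier of 25.2 kcal/mol at ωB97M-V/def2-TZVP//B3LYP-D3(BJ)/def2-SVP in the gas phase, in enthalpy, above the complex of the two partners. Free energy from this zero comes to a barrier of 27.5 kcal/mol at ωB97M-V/def2-TZVP//B3LYP-D3(BJ)/def2-SVP in the gas phase, in free energy (harmonic, 1 M), above the complex of the two partners. Its low-mode partner is a barrier of 26.8 kcal/mol at ωB97M-V/def2-TZVP//B3LYP-D3(BJ)/def2-SVP in the gas phase, in free energy (low modes after Grimme, 1 M), above the complex of the two partners.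

One more figure says how far apart the two zeros lie. Counted from the complex of the two partners the barrier in electronic energy at B3LYP-D3(BJ)/def2-SVP in the gas phase is 7.5 kcal/mol higher than counted from the separated molecules. One caution: in a basis of this size each partner borrows the other's basis functions once the two are close, which lowers the complex and the transition state by a few kcal/mol against the separated molecules (basis-set superposition).

Last question: where does the step lead? One product, `C[C@]1(F)CO1`, holds a three-membered ring with one oxygen in it. The other, `O=C(O)c1cccc([N+](=O)[O-])c1`, carries a carboxylic acid group and a nitro group on a benzene ring. The step has a -58.3 kcal/mol reaction energy at B3LYP-D3(BJ)/def2-SVP in the gas phase, in electronic energy, between the minima at the two ends of the path. The reaction shows a -58.3 kcal/mol reaction energy at ωB97M-V/def2-TZVP//B3LYP-D3(BJ)/def2-SVP in the gas phase, in electronic energy, between the minima at the two ends of the path.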